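`C[Si](C)(C)[N:1]=[N+:5]=[N-:6].COC[CH:4]=[CH2:9]>>COC[C@H:4]1[N:6]=[N:5][N:1]([Si](C)(C)C)[CH2:9]1`

`C[Si](C)(C)[N:1]=[N+:5]=[N-:6].O=C[CH:4]=[CH2:9]>>C[Si](C)(C)[N:1]1[N:5]=[N:6][C@H:4](C=O)[CH2:9]1`

Each of the two reactions drawn here, read from left to right, is a 1,3-dipolar cycloaddition of an azide to an alkene.

The azide is the same in both reactions: trimethylsilyl azide, a chain of three nitrogens, N1, N5 and N6, with N1 bonded to the silicon of the trimethylsilyl group. As drawn, N5 carries a formal positive charge and N6 a formal negative charge. The alkene partners share a terminal double bond C9-C4, in which C9 is a methylene end and C4 carries one hydrogen and one further group. In the methoxymethyl member and the formyl member alike, two new bonds form: N1-C9 and N6-C4. C9-C4 drops to a single bond, and N1-N5 drops to a single bond. None of the drawn bonds breaks. The one group that is changed stands directly on C4, an atom at which a new bond forms. In the methoxymethyl member the alkene is allyl methyl ether, and C4 bears a methylene joined through oxygen to a methyl group. In the formyl member the alkene is acrolein, and C4 bears the carbon of a carbon-oxygen double bond. Each product is a ring of five atoms, N1, N5, N6, C4 and C9, with a double bond between N5 and N6, the trimethylsilyl group on N1 and the varied group on C4.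

No structure is optimised anew in the solvent model: the geometries are the gas-phase ones; all barriers here are electronic energies from one level, B3LYP-D3(BJ)/def2-SVP; two barriers that lie 1.0 kcal/mol or less apart count as too close to call; either member's barrier starts from the separated molecules. The methoxymethyl member comes to a barrier of 16.6 kcal/mol in the gas phase, the formyl member to one of 11.3 kcal/mol; between the two lies a gap of 5.3 kcal/mol, the formyl member being the lower. The barriers in a conductor-like polarizable continuum model of acetonitrile are 17.8 kcal/mol for the methoxymethyl member and 13.3 kcal/mol for the formyl member: the formyl member has the lower barrier, by 4.5 kcal/mol. Set against the gas phase, the conductor-like model of acetonitrile moves the methoxymethyl member's barrier by +1.2 kcal/mol and the formyl member's by +2.0 kcal/mol; the gap between the two, counted as the formyl member's barrier less the methoxymethyl member's, changes from -5.3 kcal/mol to -4.5 kcal/mol, by 0.8 kcal/mol. With 490 pairs of 505 reactions of this class counted, barriers move by 1.4 kcal/mol in the median, gaps by 0.5 kcal/mol, each taken without its sign; in eight of ten pairs the gap moves by 1.1 kcal/mol at most; of the 278 pairs whose gap is called in the gas phase, the order in the conductor-like model of acetonitrile is the same in 228, the reverse in none and too close to call in 50; the count takes in this pair too. With a further pair of the class in view, the gap in the conductor-like model of acetonitrile is usually found within 1.1 kcal/mol of the gap in the gas phase; a barrier by itself moves by 1.4 kcal/mol in the median, at least twice as far as a gap (0.5 kcal/mol); how true the continuum model is lies outside these numbers. This pair's own move of the gap, 0.8 kcal/mol, lies within the 1.1 kcal/mol that covers eight cases of ten; the formyl member has the lower barrier in the gas phase and in the conductor-like model of acetonitrile alike: the order holds.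

How often such an estimate holds was counted on some computed cases of the class; for further cases it may hold less often.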